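Start with what you can read straight off the drawing: `[CH:2]#[N+:6][S-:7].C[C:5](C)=[N:9]C(F)(F)F>>C[C:5]1(C)[CH:2]=[N:6][S:7][N:9]1C(F)(F)F`. What sits on the reacting atoms? C2 carries one hydrogen and is triply bonded to N6, and N6 carries a formal positive charge, with S7 on it bearing a formal negative one. C5 carries two methyl groups and is doubly bonded to N9, and N9 carries the trifluoromethyl group. Partner A is `[CH:2]#[N+:6][S-:7]`, which bears C2, N6 and S7, and partner B is `C[C:5](C)=[N:9]C(F)(F)F`, which bears C5 and N9.

What has to change? C2-C5 forms and S7-N9 forms. C2-N6 drops to a double bond, and C5-N9 drops to a single bond. The product is a five-membered ring. As drawn, from left to right, this step is a 1,3-dipolar cycloaddition of a nitrile sulfide to an imine. This way round is computed here as a rival to the other one; whether partners of these two kinds take it in an experiment is not said here.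

That leaves you with some open questions. How far have the new bonds come at the saddle point, which partner gives electrons, what does the bending cost, and how high is the climb?

Take the geometry to begin with. The saddle point shows lengths of 2.05 Å for C2-C5 and 2.64 Å for S7-N9 at the transition state. For comparison, the finished ring has a C2-C5 distance of 1.54 Å at the product end of the path and an S7-N9 distance of 1.77 Å.

How far has each bond come? For this question and the next, the charges are IAO charges and the bond orders are of Wiberg's kind, in the IAO basis, at B3LYP-D3(BJ)/def2-SVP. The calculation finds a bond order of 0.39 for C2-C5 at the transition state and a bond order of 0.25 for S7-N9. C2-C5 has covered 41% of the way to its product bond order, and S7-N9 has covered 27% of the way to its product bond order. On average the two forming bonds stand at 34% of their change in bond order, and this is an early transition state. Along the path the bonds change in one stage.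

Which partner gives electrons? Partner A has given up 0.16 e of charge at the transition state, and partner B has taken up 0.16 e of charge at the transition state. Where in partner A can you see this? Look at S7, which carries -0.10 e on S7 at the reactant end of the path and 0.21 e on S7 at the transition state. Now turn to the frontier orbitals, where the gap from the HOMO of partner A to the LUMO of partner B at B3LYP-D3(BJ)/def2-SVP, 5.0 eV, is smaller than the gap from the HOMO of partner B to the LUMO of partner A at B3LYP-D3(BJ)/def2-SVP, 7.1 eV.

On to the energies. Unless something else is named, an energy here is an enthalpy at ωB97M-V/def2-TZVP on geometries from B3LYP-D3(BJ)/def2-SVP in the gas phase, and a barrier is counted from the complex of the two partners. What does it cost to bend each partner into shape? Here the electronic distortion energy of partner A at B3LYP-D3(BJ)/def2-SVP in the gas phase, 17.5 kcal/mol, is larger than that of partner B, 10.8 kcal/mol. Opposite those two costs stands an electronic interaction energy of -17.0 kcal/mol between the two distorted partners at the transition state at B3LYP-D3(BJ)/def2-SVP in the gas phase.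

So how high is the climb? The calculation gives a barrier of 23.1 kcal/mol in enthalpy above the complex of the two partners at ωB97M-V/def2-TZVP//B3LYP-D3(BJ)/def2-SVP in the gas phase. And where does the step end? The path closes with a reaction energy of -25.8 kcal/mol in enthalpy between the minima at the two ends of the path at ωB97M-V/def2-TZVP//B3LYP-D3(BJ)/def2-SVP in the gas phase.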